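As drawn, the two cases differ at one position: `FC(F)(F)[C:2]([CH:1]=[C:8]=[O:3])=[O:4].C[C:9](CF)=[O:7]>>C[C@@:9]1(CF)[O:4][C:2](C(F)(F)F)=[CH:1][C:8](=[O:3])[O:7]1` carries a trifluoromethyl group on C2, and `Cl[C:2]([CH:1]=[C:8]=[O:3])=[O:4].C[C:9](CF)=[O:7]>>C[C@:9]1(CF)[O:4][C:2](Cl)=[CH:1][C:8](=[O:3])[O:7]1` carries a chloro group there. C2 is bonded to O4 and to C1, and C1 is bonded in turn to the ketene carbon C8, which holds O3. The partner is the same ketone in both cases, and its carbon C9 bears a methyl group, a fluoromethyl group and the carbonyl oxygen O7. Two bonds form, O4-C9 and C8-O7, and these close a ring that contains C2. The varied group thus stands on an atom bonded directly to one of the two oxygens that receive a new bond, and it stays on C2 in the product.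

From these structures the forecaster reasoned that the attack of O7 on C8 would be the decisive event. It expected the trifluoromethyl group to drain density from C2 and through the chain from C8, which would leave C8 a better target for O7. The forecaster thought the chloro group would also withdraw density, but that its lone pairs would give some back to the chain. It guessed that the size of the trifluoromethyl group beside O4 would work against that member. Even so, the forecaster concluded that the trifluoromethyl member would have the lower barrier, and it guessed a size for the gap.

Energies are given in electronic energy at ωB97M-V/def2-TZVP//B3LYP-D3(BJ)/def2-SVP in the gas phase, unless something else is named, and a barrier is counted from the separated molecules. On the direction of the difference, the blind forecast that the trifluoromethyl member would have the lower barrier holds: the barrier in electronic energy above the separated molecules at ωB97M-V/def2-TZVP//B3LYP-D3(BJ)/def2-SVP in the gas phase for the trifluoromethyl member, 2.0 kcal/mol, is lower than that for the chloro member, 4.7 kcal/mol. The blind forecast of 2.0 kcal/mol for the gap by which the trifluoromethyl member would lie below the other, both barriers taken in electronic energy above the separated molecules at ωB97M-V/def2-TZVP//B3LYP-D3(BJ)/def2-SVP in the gas phase, came out 0.7 kcal/mol too small, which counts as a hit. Between the two members, the barrier in electronic energy above the separated molecules at ωB97M-V/def2-TZVP//B3LYP-D3(BJ)/def2-SVP in the gas phase of the chloro member lies 2.7 kcal/mol above that of the trifluoromethyl member.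

The transition states carry this comparison to the bonds themselves. O4 is the oxygen bonded to C2, and its distance to C9 comes up here. O4-C9 at the transition state of the chloro member, 2.19 Å, is shorter than that bond at the transition state of the trifluoromethyl member, 2.27 Å. The bond orders are of Wiberg's kind, in the IAO basis, at B3LYP-D3(BJ)/def2-SVP. For the same bond, the share of its change in bond order that O4-C9 has made at the transition state of the trifluoromethyl member, 13%, and that at the transition state of the chloro member, 18%, are about the same. The other new bond stands at the opposite end of the chain, where O7 meets C8. C8-O7 at the transition state of the chloro member, 1.76 Å, is shorter than that bond at the transition state of the trifluoromethyl member, 1.90 Å, and the share of its change in bond order that C8-O7 has made at the transition state of the trifluoromethyl member, 33%, is smaller than that at the transition state of the chloro member, 46%. Within each member the two distances can be read side by side: O4-C9 at the transition state of the trifluoromethyl member, 2.27 Å, is longer than C8-O7, 1.90 Å, and O4-C9 at the transition state of the chloro member, 2.19 Å, is longer than C8-O7, 1.76 Å. For the chloro member, C8-O7 is further along than O4-C9 at the transition state of the chloro member. Along the reaction path, the transition state is early in both members. The step ends at the rings drawn as `C[C@]1(CF)OC(=O)C=C(C(F)(F)F)O1` and `C[C@@]1(CF)OC(=O)C=C(Cl)O1`, and the reaction energy in electronic energy between the separate, relaxed molecules of the two sides at ωB97M-V/def2-TZVP//B3LYP-D3(BJ)/def2-SVP in the gas phase for the trifluoromethyl member, -28.2 kcal/mol, is lower than that for the chloro member, -19.2 kcal/mol.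

And the O4-C9 distance at the transition state: does it go along with the barrier?

In this pair the lower barrier in electronic energy above the separated molecules at ωB97M-V/def2-TZVP//B3LYP-D3(BJ)/def2-SVP in the gas phase goes with the longer O4-C9 distance at the transition state.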